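I start from the drawing: `C[C:4]1=[CH:3]C[CH:8]=[CH:2]1.CN(C)C(=O)[C:9]#[CH:6]>>CN(C)C(=O)[C:9]1=[CH:6][C@H:8]2C[C@@H:3]1[C:4](C)=[CH:2]2`. The forecaster thought of the five-membered ring at once. It reasoned that the ring would hold the two double bonds ready, with no twisting to pay for.

I fix the names before going on. Partner A is `C[C:4]1=[CH:3]C[CH:8]=[CH:2]1`, which bears C2, C3, C4 and C8, and partner B is `[CH:6]#[C:9]C(=O)N(C)C`, which bears C6 and C9. The step drawn here, read from left to right, is a Diels-Alder reaction with an alkyne as the dienophile. Turning an acyl group about its bond to the alkyne carbon can give more than one saddle point, and only one of them is given here, so its barrier is not shown to be the lowest; a check of eight reactions of amide, aldehyde, trifluoromethyl ketone and diester alkynes (b3lyp-d3bj with def2-svp, up to five starts each) found two to four, the two lowest about the same in height on six, close on two.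

Now I read the labels, one at a time. C4 bears the methyl group. C3 is bonded to C4 by a double bond. C2 is the other ring neighbour of C4, and C8 is double-bonded to C2. C3 and C8 both touch the methylene carbon of the ring. C9 carries the dimethylamide group. C6 carries only a hydrogen.

So the drawing tells me what has to change. Two bonds form: C3-C9 and C8-C6. C3-C4 drops to a single bond. C2-C8 drops to a single bond. C4-C2 rises to a double bond. C9-C6 is triple in partner B and double in the product. The methylene carbon ends up as a bridge between C3 and C8. I commit to that reading.

Next I follow the forecast, piece by piece. The forecaster expected the carbonyl to activate the alkyne of partner B. It reasoned that the linear triple bond would have to bend. That bend should cost energy, and the amide should win part of it back. The forecaster concluded that these terms would settle on one figure for the barrier.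

Then the two new bonds. The forecaster thought the remote alkyne carbon C6 would be the electrophilic site. It reasoned, probably mistakenly, that the methyl on C4 would make C8 the richer end of partner A; a methyl there usually makes the adjacent end, C3, the richer one. On the forecaster's premise, C8 should pair with C6. So C8-C6 should be the shorter bond at the transition state, and C3-C9 should trail it.

One question is left, the look of the transition state. The forecaster pictured both new bonds still short of their final lengths. It concluded that the transition state would be early.

Now I leave the forecast and open the calculation. I want the forming bonds before anything else. The optimised structure has a C8-C6 distance of 2.10 Å at the transition state. The forecast of 2.18 Å for C8-C6 came out 0.08 Å too long, which counts as a hit. The other new bond comes next, with a C3-C9 distance of 2.37 Å. The forecast of 2.42 Å for C3-C9 came out 0.05 Å too long, which counts as a hit. Side by side, C3-C9 at the transition state, 2.37 Å, is longer than C8-C6, 2.10 Å.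

I need a reference for those distances, so I go to the other end of the path. There I find a C3-C9 distance of 1.54 Å at the product end of the path and a C8-C6 distance of 1.54 Å.

Distances alone leave me one yardstick short. By bond order is meant the Wiberg bond order in the IAO basis, at B3LYP-D3(BJ)/def2-SVP. At the saddle point the calculation assigns C8-C6 with a bond order of 0.40 at the transition state and C3-C9 with a bond order of 0.26. The ring of partner A shows C4-C2 with a bond order of 1.36, C3-C4 with a bond order of 1.48 and C2-C8 with a bond order of 1.43. The alkyne of partner B shows C9-C6 with a bond order of 2.41.

I turn the new bonds into progress. C8-C6 stands at 40% of its change in bond order. Likewise, C3-C9 stands at 26% of its change in bond order. On average the two forming bonds stand at 33% of their change in bond order. The blind forecast that the transition state would be early holds: this is an early transition state. Along the path the bonds change in one stage.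

Now the orbitals of the two partners, taken one at a time. Partner A has the HOMO of partner A at -5.9 eV at B3LYP-D3(BJ)/def2-SVP and the LUMO of partner A at -0.4 eV at B3LYP-D3(BJ)/def2-SVP. Partner B has the HOMO of partner B at -6.8 eV at B3LYP-D3(BJ)/def2-SVP and the LUMO of partner B at -0.9 eV at B3LYP-D3(BJ)/def2-SVP. Pairing them across, the gap from the HOMO of partner A to the LUMO of partner B at B3LYP-D3(BJ)/def2-SVP, 5.0 eV, is smaller than the gap from the HOMO of partner B to the LUMO of partner A at B3LYP-D3(BJ)/def2-SVP, 6.4 eV.

I am ready for energies. Unless something else is named, barriers are counted from the separated molecules and given in electronic energy, in the gas phase, at ωB97M-V/def2-TZVP//B3LYP-D3(BJ)/def2-SVP.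

The cost of reshaping each partner comes in here. The electronic distortion energy of partner B at B3LYP-D3(BJ)/def2-SVP in the gas phase, 10.8 kcal/mol, is smaller than that of partner A, 15.8 kcal/mol. Then the reshaped partners meet. The 15.8 kcal/mol of electronic energy to distort partner A, the 10.8 kcal/mol of electronic energy to distort partner B and the electronic interaction energy of -15.9 kcal/mol between them add up to the barrier of 10.7 kcal/mol in electronic energy above the separated molecules at B3LYP-D3(BJ)/def2-SVP in the gas phase.

I look at the whole step once before the final height. From one side to the other the calculation reports a -37.8 kcal/mol reaction energy at ωB97M-V/def2-TZVP//B3LYP-D3(BJ)/def2-SVP in the gas phase, in electronic energy, between the separate, relaxed molecules of the two sides.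

One number remains, the one I have been working toward. For the climb itself the calculation arrives at a barrier of 16.1 kcal/mol at ωB97M-V/def2-TZVP//B3LYP-D3(BJ)/def2-SVP in the gas phase, in electronic energy, above the separated molecules. The blind forecast of 22.0 kcal/mol for the barrier in electronic energy above the separated molecules at ωB97M-V/def2-TZVP//B3LYP-D3(BJ)/def2-SVP in the gas phase came out 5.9 kcal/mol too high.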